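Which bonds have to be made and broken, and between which labelled atoms, in `COc1ccc([C:9]2=[CH:2][C@@H:8]3[C:3](=O)[O:11][C@H:5]2[CH:7]=[CH:1]3)cc1>>O=[C:3]=[O:11].COc1ccc(-[c:9]2[cH:5][cH:7][cH:1][cH:8][cH:2]2)cc1`?

As drawn, from left to right, this step is a retro-Diels-Alder loss of carbon dioxide from the bicyclic adduct of a 2-pyrone and an alkyne.

Which bonds are drawn as breaking? C8-C3 breaks and C5-O11 breaks. No bond forms between atoms that were apart in the reactant.

What do these two bonds hold in the reactant? Its six-membered carbocycle runs C9, C2, C8, C1, C7, C5 and carries two double bonds, C2-C9 and C1-C7. A lactone bridge of two atoms spans this ring from C8 to C5: C8 is bonded to the carbonyl carbon C3, C3 to the bridge oxygen O11, and O11 to C5.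

What sits at the reacting atoms? C8 and C5 are the bridgeheads, and each bears one hydrogen. C9, the neighbour of C5, bears the para-methoxyphenyl group and no hydrogen. C2, C1 and C7 each bear one hydrogen.

What is new in the products? The bridge atoms C3 and O11 stand apart as carbon dioxide, where O11-C3 rises to a double bond and C3 bears two doubly bonded oxygens. The carbocycle is now a benzene ring, with the para-methoxyphenyl group on C9.

One level throughout, B3LYP-D3(BJ)/def2-SVP, gas phase, geometries and harmonic frequencies included; in this class one molecule passes through the saddle point; each barrier is taken from the reactant at its lowest located minimum.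

No vibration is ever at rest; what all of them keep at absolute zero is the zero-point energy, and its change enters the barrier.

This step's barrier is 15.5 kcal/mol in electronic energy and 13.7 kcal/mol with zero-point energy: a correction of -1.8 kcal/mol.

356 steps of the class are counted: their median correction is -1.7 kcal/mol, and four of five run from -1.9 kcal/mol to -1.5 kcal/mol; this step's correction lies inside that range.

On a further step of the class take 1.7 kcal/mol off the electronic barrier and keep a margin of 0.2 kcal/mol: that held in at least four of five counted steps.

15.5 kcal/mol less 1.7 kcal/mol leaves 13.8 kcal/mol; computed: 13.7 kcal/mol; the gap, 0.1 kcal/mol, lies inside the margin.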